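Begin with what the forecaster could see: the two reacting structures and the bonds that change, along with the level, the medium and the question put. What it could not see was any number from the calculation. You have the same drawing in front of you now: `CC/[CH:3]=[S+:1]/[O-:2].CC(=O)[C:7]#[CH:9]>>CC[C@@H:3]1[S:1][O:2][C:7](C(C)=O)=[CH:9]1`.

As drawn, from left to right, this step is a 1,3-dipolar cycloaddition of a sulfine (a thiocarbonyl oxide) to an alkyne.

Partner A is `CC/[CH:3]=[S+:1]/[O-:2]`, which bears S1, O2 and C3, and partner B is `[CH:9]#[C:7]C(C)=O`, which bears C7 and C9.

Read the drawing with me. In partner A, C3 carries an ethyl group and a double bond to S1, and S1 carries O2. The formal positive charge stands on S1 and the formal negative charge on O2. In partner B, C9 is the terminal carbon of the triple bond, and C7 carries the acetyl group. What must happen? C3-C9 forms at one end and O2-C7 forms at the other, so a five-membered ring closes through C3, S1, O2, C7 and C9. C3-S1 drops to a single bond, and C9-C7 drops to a double bond.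

How would someone reason from this drawing alone? The forecaster reasoned that C3 was the nucleophilic end of the three-atom unit. It reasoned that the electrophilic end of the alkyne was C9 as the beta-carbon of the conjugated ketone. The main orbital interaction was thought to lie between C3 and C9. The forecaster expected that bond to be well developed at the transition state. The forecaster judged O2 much less nucleophilic toward C7, and it expected O2-C7 to lag and stay long. The forecaster reasoned that the match between these ends would lower the barrier, and that a loss of conjugation in the ketone and the bending of the linear alkyne would raise it, but it was mistaken to assume that loss, since the ketone is still conjugated with C9-C7 in the drawn product. The forecaster concluded that the transition state would be central overall, with one bond fairly developed and the other barely begun.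

Now to the calculation. The path runs in one stage, and the saddle point has a single imaginary frequency of 395i cm-1.

Where do the two forming bonds stand there? Take the carbon end of the ring closure. The optimised saddle point has C3-C9 measuring 2.08 Å at the transition state. The forecast of 2.20 Å for C3-C9 was 0.12 Å too long, which counts as a hit. Turn to the oxygen end, where the structure shows O2-C7 measuring 2.40 Å. The forecast of 2.55 Å for O2-C7 was 0.15 Å too long, which counts as a hit. What scale do you set these against? The product supplies it, with C3-C9 measuring 1.51 Å at the product end of the path and O2-C7 measuring 1.36 Å.

Lengths are one yardstick, and bond orders are another: here by bond order is meant the Wiberg bond order in the IAO basis, by charge the IAO charge, at B3LYP-D3(BJ)/def2-SVP. For the two new bonds the saddle point has a bond order of 0.41 for C3-C9 at the transition state and a bond order of 0.20 for O2-C7. How far has each come? C3-C9 has covered 40% of the way to its product bond order, and O2-C7 has covered 18% of the way to its product bond order. What of the bonds already present? They stand at a bond order of 1.30 for C3-S1, a bond order of 2.45 for C9-C7 and a bond order of 1.19 for S1-O2. Look also at the motion over the saddle point: of the stretching of the two forming bonds in the imaginary mode, C3-C9 makes up 80%, and of the stretching of the two forming bonds in the imaginary mode, O2-C7 makes up 20%. For the pair of new bonds, on average the two forming bonds stand at 29% of their change in bond order at the transition state. The blind forecast that the transition state would be central does not hold: this is an early transition state.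

How much charge has moved between the partners by then? Partner A has given up 0.03 e of charge at the transition state, and partner B has taken up 0.03 e of charge at the transition state.

That leaves the energies, and you need their convention: barriers are counted from the separated molecules; unless something else is named they are given in electronic energy, in the gas phase, at M06-2X/def2-TZVP//B3LYP-D3(BJ)/def2-SVP. The step as a whole comes with a reaction energy in electronic energy between the separate, relaxed molecules of the two sides at M06-2X/def2-TZVP//B3LYP-D3(BJ)/def2-SVP in the gas phase that comes to -56.5 kcal/mol. What does reaching the saddle point cost? You can split the climb into distorting each partner and then letting the distorted partners interact. The electronic distortion energy of partner A at B3LYP-D3(BJ)/def2-SVP in the gas phase, 12.5 kcal/mol, is larger than that of partner B, 8.1 kcal/mol. Then the 12.5 kcal/mol of electronic energy to distort partner A, the 8.1 kcal/mol of electronic energy to distort partner B and the electronic interaction energy of -14.7 kcal/mol between them add up to the barrier of 5.9 kcal/mol in electronic energy above the separated molecules at B3LYP-D3(BJ)/def2-SVP in the gas phase.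

How high is the barrier when the method of the energy changes?

Keeping the structures of the saddle point and of the minima on both sides as B3LYP-D3(BJ)/def2-SVP gave them, the barrier in electronic energy above the separated molecules in the gas phase is 5.9 kcal/mol at B3LYP-D3(BJ)/def2-SVP, 5.9 kcal/mol at B3LYP-D3(BJ)/6-31G(d), 9.9 kcal/mol at M06-2X/6-31G(d), 19.1 kcal/mol at ωB97X-D/def2-TZVP and 17.0 kcal/mol at M06-2X/def2-TZVP. The blind forecast of 19.0 kcal/mol for the barrier in electronic energy above the separated molecules at M06-2X/def2-TZVP//B3LYP-D3(BJ)/def2-SVP in the gas phase was 2.0 kcal/mol too high, which counts as a hit.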